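At first sight of the structures, the forecaster thought of the acyl azide group and of a single motion. The step as drawn is `N#Cc1ccc([C:7]2([C:8](=O)[N:3]=[N+:2]=[N-:5])CC2)cc1>>N#Cc1ccc([C:7]2([N:3]=[C:8]=O)CC2)cc1.[N:2]#[N:5]`. As drawn, from left to right, this step is a Curtius rearrangement.

The left-hand structure holds a three-membered carbon ring and an aryl ring with a cyano group para to that small ring. C7 is the ring carbon that bears the aryl ring and the carbonyl carbon C8. C8 carries the chain N3, N2, N5. C7-N3 forms, while C7-C8 and N3-N2 break. N2 and N5 leave as dinitrogen, and N3 stays on C8 in the isocyanate.

How high should the climb be? The forecaster reasoned that a cyclopropyl carbon would migrate willingly. It reasoned that the aryl ring should help C7 carry partial positive character during the shift. The cyano group should blunt that help somewhat. The forecaster concluded that the barrier would sit a little above that of an electron-rich aryl cyclopropyl compound. It expected a value in the range usual for a concerted rearrangement with a reasonably good migrating group.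

What should the transition state look like? The forecaster pictured C7-C8 as well stretched but far from broken. It expected C7-N3 to be only partly made. The forecaster concluded that bond breaking and bond making would have progressed evenly, and that loss of dinitrogen would be synchronous. It judged that the transition state would lie centrally between reactant and products.

How high is the barrier in the calculation? Unless something else is named, an energy here is a free energy (low modes after Grimme, 1 M) at ωB97M-V/def2-TZVP on geometries from B3LYP-D3(BJ)/def2-SVP in the gas phase, and a barrier is counted from the minimum at the reactant end of the path. The calculation gives a barrier of 25.6 kcal/mol in free energy (low modes after Grimme, 1 M) above the minimum at the reactant end of the path at ωB97M-V/def2-TZVP//B3LYP-D3(BJ)/def2-SVP in the gas phase. The blind forecast of 27.0 kcal/mol for the barrier in free energy (low modes after Grimme, 1 M) above the minimum at the reactant end of the path at ωB97M-V/def2-TZVP//B3LYP-D3(BJ)/def2-SVP in the gas phase lies 1.4 kcal/mol over the calculated value and counts as a hit. Over the step as a whole, the calculation arrives at a reaction energy in free energy (low modes after Grimme, 1 M) between the minima at the two ends of the path at ωB97M-V/def2-TZVP//B3LYP-D3(BJ)/def2-SVP in the gas phase that comes to -57.7 kcal/mol.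

How long are the changing bonds at the transition state? The path ends with C7-N3 measuring 1.43 Å at the product end of the path. Against that stands C7-N3 measuring 2.17 Å at the transition state. The forecast of 2.05 Å for C7-N3 is 0.12 Å shorter than the calculated value and counts as a hit. On the carbon-carbon side, the path begins with C7-C8 measuring 1.50 Å at the reactant end of the path. Next comes C7-C8 measuring 1.58 Å at the transition state. The forecast of 1.92 Å for C7-C8 is 0.34 Å longer than the calculated value. The nitrogen-nitrogen link to the departing dinitrogen shows N3-N2 measuring 1.24 Å at the reactant end of the path, then N3-N2 measuring 1.78 Å at the transition state.

What do the charges on the two inner nitrogens do? Charges are IAO charges and bond orders are Wiberg bond orders in the IAO basis, at B3LYP-D3(BJ)/def2-SVP. The calculation places 0.36 e on N2 at the reactant end of the path, then 0.15 e on N2 at the transition state. Beside these stand -0.33 e on N3 at the reactant end of the path, then -0.25 e on N3 at the transition state.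

How far has each bond come at the transition state? The optimised structure has a bond order of 0.16 for C7-N3, a bond order of 0.76 for C7-C8 and a bond order of 0.50 for N3-N2. The bond order of N3-N2 at the transition state, 0.50, is smaller than that of C7-C8, 0.76. With them go a bond order of 1.44 for C8-N3 at the transition state and a bond order of 2.87 for N2-N5. C7-N3 stands at 15% of its change in bond order. C7-C8 stands at 23% of its change in bond order. N3-N2 stands at 66% of its change in bond order. On average the three forming and breaking bonds stand at 35% of their change in bond order. Along the path the bonds change in one stage. Along the path C7-N3 lags behind N3-N2. Along the path C7-C8 lags behind N3-N2. Along the path C7-C8 and C7-N3 change together. The forecast that loss of dinitrogen would be synchronous does not hold: N3-N2 runs ahead of both these bonds. The blind forecast that the transition state would be central does not hold: the transition state is early.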